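The forecaster thought at once of a dipole adding across an alkene. The drawn structures show what has to happen. Partner A is `[CH2:4]=[N+:9]=[N-:3]`, which bears N3, C4 and N9, and partner B is `[CH2:5]=[C:8](C)CC`, which bears C5 and C8. The whole step, with labels, is `[CH2:4]=[N+:9]=[N-:3].CC[C:8](C)=[CH2:5]>>CC[C@@:8]1(C)[CH2:4][N:9]=[N:3][CH2:5]1`. Two new bonds are needed: C4-C8 forms and N3-C5 forms. The product `CC[C:8]1(C)[CH2:4][N:9]=[N:3][CH2:5]1` holds a ring of five atoms, built from the three heavy atoms of partner A and the two alkene carbons of partner B. C8 carries a methyl group and an ethyl group, while C5 is a plain methylene end.

How high should the barrier be? The forecaster reasoned that the two alkyl groups on C8 feed electron density into the alkene and, mistakenly, that they would move its frontier orbitals away from the accepting orbital of the dipole; in fact they raise the alkene's filled π orbital towards that accepting orbital. It reasoned as well that these groups would stand in the way of C4 as it comes in. The forecaster thought that the dipole has no group of its own to help the reaction along. The barrier was therefore expected to lie somewhat above that of a simple terminal alkene, and the cost of bringing two molecules into one was expected to be part of it.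

What should the saddle point look like? The forecaster pictured both new bonds as still long there. It reasoned that the bond to the substituted carbon would form more slowly and would be the longer of the two, while the bond from nitrogen to the open methylene end was expected to be somewhat further closed. The forecaster argued that the product ring costs little to close and that the reaction should release energy, so that the transition state would be early.

Now the calculation, beginning with the geometry. The reacting atoms form a ring of five atoms at the transition state, and the optimised saddle point has a single imaginary frequency of 466i cm-1. In it the carbon-carbon contact shows a C4-C8 distance of 2.23 Å at the transition state. On this length, the forecast of 2.40 Å for C4-C8 is 0.17 Å longer than the calculated value. For scale, the finished bond has a C4-C8 distance of 1.54 Å at the product end of the path.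

What of the second contact? The same structure has an N3-C5 distance of 2.29 Å at the transition state. The guess that C4-C8 would be the longer of the two forming bonds therefore does not hold. The forecast of 2.22 Å for N3-C5 is 0.07 Å shorter than the calculated value and counts as a hit. At the end of the path this bond reaches an N3-C5 distance of 1.48 Å at the product end of the path.

How much of each bond exists at these distances? A word on the measures is needed here: charges are IAO charges and bond orders are Wiberg bond orders in the IAO basis, at B3LYP-D3(BJ)/def2-SVP. The computed values are a C4-C8 bond order of 0.35 at the transition state and an N3-C5 bond order of 0.31. Counted as progress, C4-C8 has made 36% of its change in bond order, and N3-C5 has made 31% of its change in bond order. The alkene bond of partner B shows a C8-C5 bond order of 1.56, and within partner A there are a C4-N9 bond order of 1.29 and an N9-N3 bond order of 2.28.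

Where along the way from reactants to product does the saddle point stand? On average the two forming bonds stand at 34% of their change in bond order. As to its position, the blind forecast that the transition state would be early holds: the saddle point is early.

What does it cost to get there? The convention comes first: unless something else is named, an energy here is a free energy (low modes after Grimme, 1 atm) at ωB97M-V/def2-TZVP on geometries from B3LYP-D3(BJ)/def2-SVP in the gas phase, and a barrier is counted from the separated molecules. The electronic climb can be split between the two molecules: the 19.9 kcal/mol of electronic energy to distort partner A, the 9.7 kcal/mol of electronic energy to distort partner B and the electronic interaction energy of -13.3 kcal/mol between them add up to the barrier of 16.3 kcal/mol in electronic energy above the separated molecules at B3LYP-D3(BJ)/def2-SVP in the gas phase.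

What does the ring closure return once it is complete? The calculation finds a reaction energy of -18.4 kcal/mol in free energy (low modes after Grimme, 1 atm) between the separate, relaxed molecules of the two sides at ωB97M-V/def2-TZVP//B3LYP-D3(BJ)/def2-SVP in the gas phase.

The question of the barrier in free energy remains. The climb from the two molecules to the saddle point comes out as a 33.7 kcal/mol barrier in free energy (low modes after Grimme, 1 atm) above the separated molecules at ωB97M-V/def2-TZVP//B3LYP-D3(BJ)/def2-SVP in the gas phase. Set against that number, the blind forecast of 24.0 kcal/mol for the barrier in free energy (low modes after Grimme, 1 atm) above the separated molecules at ωB97M-V/def2-TZVP//B3LYP-D3(BJ)/def2-SVP in the gas phase lies 9.7 kcal/mol under the calculated value.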